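`C[C:1]1(C)[O:9][CH:6]=[C:3]1C(=O)C(F)(F)F>>C[C:1](C)=[C:3](C(=O)C(F)(F)F)[CH:6]=[O:9]`

`COC(=O)[C:3]1=[CH:6][O:9][C:1]1(C)C>>COC(=O)[C:3]([CH:6]=[O:9])=[C:1](C)C`

Read from left to right, both reactions drawn here are of one class: each is a four-electron ring opening of a 2H-oxete.

Both reactions share one ring and one set of bond changes. In the trifluoroacetyl member and the methoxycarbonyl member alike, the reactant is a four-membered ring of three carbons and one oxygen, with one double bond in the ring. The ring runs from C1 through O9, C6 and C3 back to C1; C1 bears two methyl groups, C6 bears one hydrogen, and the ring double bond joins C6 and C3. As drawn, one bond breaks, O9-C1, and none forms. O9-C6 rises to a double bond, C3-C1 rises to a double bond, and C6-C3 drops to a single bond.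

The one group that is changed stands on C3: a trifluoroacetyl group in the trifluoroacetyl member, a methoxycarbonyl group in the methoxycarbonyl member, each attached through its carbonyl carbon. C3 is no end of the breaking bond, but it is bonded directly to C1, which is one end, so the group sits next to that bond. Each product is an open chain in which C3 carries the changed group and an aldehyde group made up of C6 and O9, and C1 retains its two methyl groups.

The barriers are told in electronic energy, in the gas phase; the energies at both levels rest on the geometries optimised at B3LYP-D3(BJ)/def2-SVP; no lower barrier is named where the two lie within 1.0 kcal/mol; the two barriers have one kind of zero: the reactant at its lowest located minimum.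

For the trifluoroacetyl member the barrier at B3LYP/def2-SVP is 20.0 kcal/mol, for the methoxycarbonyl member it is 20.9 kcal/mol; at 0.9 kcal/mol apart the two are too close to call.

At B3LYP-D3(BJ)/def2-SVP one finds a barrier of 18.9 kcal/mol for the trifluoroacetyl member and of 20.1 kcal/mol for the methoxycarbonyl member; between the two lies a gap of 1.2 kcal/mol, the trifluoroacetyl member being the lower.

The barriers move by -1.1 kcal/mol for the trifluoroacetyl member and by -0.8 kcal/mol for the methoxycarbonyl member between B3LYP/def2-SVP and B3LYP-D3(BJ)/def2-SVP; with its sign, as the methoxycarbonyl member's barrier less the trifluoroacetyl member's, the gap reads +0.9 kcal/mol and then +1.2 kcal/mol: a move of 0.3 kcal/mol.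

With 368 pairs of 264 reactions of this class counted, the median size of a barrier's move is 0.5 kcal/mol, that of a gap's move 0.2 kcal/mol; 0.4 kcal/mol or less holds for eight of ten gaps; among the 294 pairs with a called gap at B3LYP/def2-SVP the order is the same at B3LYP-D3(BJ)/def2-SVP for 290, the other way round for none and too close to call for 4; this pair is among those counted.

Should a further pair of this class come up, the gap at B3LYP/def2-SVP stands for the gap at B3LYP-D3(BJ)/def2-SVP, give or take 0.4 kcal/mol in eight cases of ten; a single barrier is another matter: its median move, 0.5 kcal/mol, is at least twice the gap's, 0.2 kcal/mol; none of these numbers says how accurate either level is.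

This pair's own move of the gap, 0.3 kcal/mol, lies within the 0.4 kcal/mol of eight in ten; at B3LYP/def2-SVP the two are too close to call; at B3LYP-D3(BJ)/def2-SVP the trifluoroacetyl member has the lower barrier.

How often such an estimate holds was counted on some computed cases of the class; for further cases it may hold less often.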